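Problem as set: take `C[c:2]1[cH:6][c:3](O)[n:7][nH:9]1>>C[C:2]12[N:7]([C:3](O)=[CH:6]1)[NH:9]2` at B3LYP-D3(BJ)/def2-SVP, gas phase. Wanted are the barrier as electronic energy, counted from the minimum at the reactant end of the path, and the length of the forming bond at the transition state. How would one get there from the structures alone?

Solution notes. The reactant `C[c:2]1[cH:6][c:3](O)[n:7][nH:9]1` is a five-membered ring in which C2 and N7 both sit next to N9. In the product `C[C:2]12[CH:6]=[C:3](O)[N:7]1[NH:9]2` the bond C2-N7 forms across that ring. The old ring is thereby cut into a three-membered ring of C2, N7 and N9 and a four-membered ring of C2, C6, C3 and N7, sharing the new bond. C2 keeps its methyl group and ends with four single bonds.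

The forecaster reasoned that the ring should give up all its cyclic stabilisation, that the two small fused rings should be costly, and that the hydroxy and methyl groups should help hardly at all. The barrier was therefore expected to sit above an already high reaction energy. With a late saddle point expected, the cross-ring contact should already have closed up a good way toward a single bond.

At this level the calculation gives a reaction energy of 80.3 kcal/mol in electronic energy between the minima at the two ends of the path and a barrier of 100.4 kcal/mol in electronic energy. On the barrier: the forecast of 78.0 kcal/mol for the barrier in electronic energy came out 22.4 kcal/mol too low. At the saddle point the calculation gives a C2-N7 distance of 1.89 Å at the transition state, and C2-N7 has come 39% of the way from its reactant to its product Wiberg bond order. On the distance: the forecast of 1.85 Å for C2-N7 came out 0.04 Å too short, which counts as a hit. As for its position, the transition state is early. It thus lies earlier than the forecaster expected.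

To sum up, the barrier is 100.4 kcal/mol in electronic energy, counted from the reactant, at B3LYP-D3(BJ)/def2-SVP in the gas phase. At the saddle point C2-N7 is 1.89 Å.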